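`CO/[CH:5]=[CH:1]/[CH:4]=[CH2:2].FC(F)[CH:9]=[O:8]>>CO[C@@H:5]1[CH:1]=[CH:4][CH2:2][C@@H:9](C(F)F)[O:8]1`

`CS/[CH:5]=[CH:1]/[CH:4]=[CH2:2].FC(F)[CH:9]=[O:8]>>CS[C@H:5]1[CH:1]=[CH:4][CH2:2][C@H:9](C(F)F)[O:8]1`

The two reactions shown share their class: either one, taken from left to right as drawn, is a hetero-Diels-Alder reaction of a diene with a heterodienophile.

One atom separates the two drawings: the methoxy member has a methoxy group on C5, and the methylthio member has a methylthio group there, with sulfur in place of the oxygen that joins the methyl to the chain. On the left-hand side of each reaction stand two molecules. One is an open chain of four carbons, C5, C1, C4 and C2, with double bonds between C5 and C1 and between C4 and C2, and C2 as a methylene end. The other is an aldehyde: C9 bears a difluoromethyl group and a double bond to O8. On the right-hand side stands one molecule, a six-membered ring of C5, C1, C4, C2, C9 and O8. The same changes appear in both members. C2-C9 forms. C5-O8 forms. C9-O8 drops to a single bond. C2-C4 drops to a single bond. C1-C5 drops to a single bond. C4-C1 rises to a double bond. The changed group sits on C5, an atom whose bonds change, on each side: on the left at the end of the chain, on the right on the ring carbon that carries O8.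

Either member's reaction energy is a difference between the separate, relaxed molecules of the two sides: right-hand side less left-hand side; lower means further towards the negative; at 1.0 kcal/mol or less apart, two reaction energies are too close to call; reactants and products keep the structures optimised at B3LYP-D3(BJ)/def2-SVP, at whichever level their energy is computed; the reaction energies compared are electronic ones, for the gas phase. The reaction energies at B3LYP-D3(BJ)/def2-SVP are -36.7 kcal/mol (the methoxy member) and -36.4 kcal/mol (the methylthio member); the two differ by 0.3 kcal/mol: too close to call. For the reaction energy at ωB97M-V/def2-TZVP the calculation returns -38.0 kcal/mol for the methoxy member and -36.4 kcal/mol for the methylthio member; the two differ by 1.6 kcal/mol, with the methoxy member the lower. The methylthio member's reaction energy less the methoxy member's equals the energy of an exchange on paper, in which the methylthio member's reaction runs forwards and the methoxy member's backwards. The methoxy member's reaction energy shifts by -1.3 kcal/mol between B3LYP-D3(BJ)/def2-SVP and ωB97M-V/def2-TZVP; the methylthio member's shifts by 0.0 kcal/mol; the difference between the two changes by 1.3 kcal/mol, from +0.3 kcal/mol to +1.6 kcal/mol. From 1,358 reactions of this class 1,499 pairs were formed and counted: a pair's difference changes by a median of 0.5 kcal/mol, against 1.3 kcal/mol for a reaction energy alone, both as sizes; in eight pairs out of ten the change is 1.3 kcal/mol or less; a lower member is named at B3LYP-D3(BJ)/def2-SVP in 1,075 pairs; at ωB97M-V/def2-TZVP that member stays lower in 960, gives way in 2, and the call is too close in 113; this pair was itself counted for the class. Given a further pair from this class, take the difference as it stands at B3LYP-D3(BJ)/def2-SVP and use that value at ωB97M-V/def2-TZVP: eight pairs out of ten stay within 1.3 kcal/mol; the ranking is kept in 960 of 1,075 ranked pairs; single reaction energies are shifted at least twice as much, 1.3 kcal/mol against 0.5 kcal/mol in the median; agreement between the two settings is counted; the accuracy of either level is a separate matter. For this pair the rule is off by 1.3 kcal/mol, a miss within the 1.3 kcal/mol that covers eight pairs in ten; at B3LYP-D3(BJ)/def2-SVP no lower member can be named, while at ωB97M-V/def2-TZVP the methoxy member lies lower.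

How often such an estimate holds was counted on some computed cases of the class; for further cases it may hold less often.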